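The bonds to make in `[CH:9]#[N+:2][CH2-:5].COC(=O)c1ccc([C:8]#[CH:7])cc1>>COC(=O)c1ccc([C:8]2=[CH:7][CH2:5][N:2]=[CH:9]2)cc1` are C9-C8 and C5-C7, and none is drawn as breaking. As drawn, from left to right, this step is a 1,3-dipolar cycloaddition of a nitrile ylide to an alkyne. The ylide is a chain of three heavy atoms. C9 carries one hydrogen and is triple-bonded to N2. N2 carries the formal positive charge and is singly bonded to C5, a methylene end with the formal negative charge. The alkyne is a terminal one: C7 carries one hydrogen, and C8 carries a benzene ring with a methyl ester group para to C8. The two ends of the ylide are the atoms that bond to the alkyne: C9 to the ring-bearing carbon C8, and C5 to the hydrogen-bearing carbon C7. The ylide gives three atoms to the new ring, C9, N2 and C5, and the alkyne gives two, C8 and C7. That new ring has five members and carries no formal charges. In it, C8-C7 is a double bond, and the carbon-nitrogen link of the ylide is a double bond as well. C8 now bears the ester-substituted benzene ring, C7 a hydrogen and C5, C5 two hydrogens, and C9 a hydrogen with C8 as its new neighbour. Barriers from the separated molecules, in electronic energy, in the gas phase, on geometries optimised at B3LYP-D3(BJ)/def2-SVP. +2.5 kcal/mol: by so much this step's barrier moves from B3LYP-D3(BJ)/def2-SVP, 6.0 kcal/mol, to ωB97M-V/def2-TZVP, 8.5 kcal/mol. That move has a median of +2.8 kcal/mol in its class (143 steps computed alike) and runs from +2.2 kcal/mol to +3.5 kcal/mol in eight of ten: this step lies inside that span. For a next step of this class computed alike, add the class's median to its barrier at B3LYP-D3(BJ)/def2-SVP and allow 0.7 kcal/mol either way for the barrier at ωB97M-V/def2-TZVP: eight of ten or more of the counted steps lay inside. Taken as it is, this step's barrier at B3LYP-D3(BJ)/def2-SVP misses the one at ωB97M-V/def2-TZVP by 2.5 kcal/mol; once the median is added the distance is 0.3 kcal/mol (the sum: 8.8 kcal/mol): within the allowance. The 143 steps counted include this step.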